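`COC(=O)[C:8]1=[CH:9][C@H:2]2[C@@H](Br)C[C@@H:4]1[O:7][C:1]2=O`

The reactant is a bridged bicycle. The ester group sits on C8, which carries a double bond to C9. C9 is joined to C2, and C2 stands next to the carbon that bears the bromine. C8 is also joined to C4, and C4 stands next to a methylene group that links it to the bromine-bearing carbon. These atoms make up a six-membered carbocycle. A two-atom bridge spans C2 and C4: the carbonyl carbon C1 is bonded to C2, the ring oxygen O7 is bonded to C4, and C1 and O7 are bonded to each other.

The reaction as drawn is `COC(=O)[C:8]1=[CH:9][C@H:2]2[C@@H](Br)C[C@@H:4]1[O:7][C:1]2=O>>COC(=O)[C:8]1=[CH:4]C[C@H](Br)[CH:2]=[CH:9]1.O=[C:1]=[O:7]`. Reading the two sides against each other, C2-C1 breaks and C4-O7 breaks, and the bridge leaves as a separate molecule. In the same step C2-C9 rises to a double bond, C8-C4 rises to a double bond, C9-C8 drops to a single bond, and O7-C1 rises to a double bond. The ester group stays on C8, and the bromine stays on its carbon.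

The step drawn here, read from left to right, is a retro-Diels-Alder loss of carbon dioxide from the bicyclic adduct of a 2-pyrone and an alkene.

The saddle point of this step and the minima on both sides were optimised at B3LYP-D3(BJ)/def2-SVP in the gas phase, and every other level named below is a single point on those structures. How high is the barrier at the level of the optimisation? What do the other levels give for this same saddle point? How far does each value stand from the value at the level of the optimisation?

What follows is electronic energy at B3LYP-D3(BJ)/def2-SVP in the gas phase, with each barrier counted from the reactant at its lowest located minimum, wherever nothing else is named. On that footing the step carries a 31.1 kcal/mol barrier at B3LYP-D3(BJ)/def2-SVP in the gas phase, in electronic energy, above the reactant at its lowest located minimum. With the dispersion term removed and the basis set kept, the calculation gives a 31.3 kcal/mol barrier at B3LYP/def2-SVP//B3LYP-D3(BJ)/def2-SVP in the gas phase, in electronic energy, above the reactant at its lowest located minimum. Changing the basis set alone brings a 30.4 kcal/mol barrier at B3LYP-D3(BJ)/6-31G(d)//B3LYP-D3(BJ)/def2-SVP in the gas phase, in electronic energy, above the reactant at its lowest located minimum. A different functional on that second basis set yields a 39.9 kcal/mol barrier at M06-2X/6-31G(d)//B3LYP-D3(BJ)/def2-SVP in the gas phase, in electronic energy, above the reactant at its lowest located minimum.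

Now the energy of the whole change, from the bicycle to the two products. The level of the optimisation returns a reaction energy of -6.5 kcal/mol at B3LYP-D3(BJ)/def2-SVP in the gas phase, in electronic energy, between the separate, relaxed molecules of the two sides. With the dispersion term removed, the entry is a reaction energy of -12.4 kcal/mol at B3LYP/def2-SVP//B3LYP-D3(BJ)/def2-SVP in the gas phase, in electronic energy, between the separate, relaxed molecules of the two sides. The second basis set brings a reaction energy of -5.4 kcal/mol at B3LYP-D3(BJ)/6-31G(d)//B3LYP-D3(BJ)/def2-SVP in the gas phase, in electronic energy, between the separate, relaxed molecules of the two sides. The different functional on that basis set yields a reaction energy of -0.3 kcal/mol at M06-2X/6-31G(d)//B3LYP-D3(BJ)/def2-SVP in the gas phase, in electronic energy, between the separate, relaxed molecules of the two sides.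

What separates each barrier from the one at the level of the optimisation? For the dispersion term, at B3LYP-D3(BJ)/def2-SVP, in electronic energy, the D3(BJ) dispersion term moves the barrier, counted from the reactant at its lowest located minimum, by 0.2 kcal/mol: the two values count as about the same. For the second basis set, with B3LYP-D3(BJ)/def2-SVP as the reference, B3LYP-D3(BJ)/6-31G(d)//B3LYP-D3(BJ)/def2-SVP moves the barrier, counted from the reactant at its lowest located minimum, by no more than 0.7 kcal/mol, in electronic energy in the gas phase: the two values count as about the same. For the remaining level, with B3LYP-D3(BJ)/def2-SVP as the reference, M06-2X/6-31G(d)//B3LYP-D3(BJ)/def2-SVP gives a barrier, counted from the reactant at its lowest located minimum, that is 8.8 kcal/mol higher, in electronic energy in the gas phase.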